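`COc1ccccc1[N@H+:6](C)[BH3-:4].[CH2:8]=[O:5]>>COc1ccccc1[N:6](C)[BH2:4].[CH3:8][OH:5]`

`COc1ccc([N@H+:6](C)[BH3-:4])cc1.[CH2:8]=[O:5]>>COc1ccc([N:6](C)[BH2:4])cc1.[CH3:8][OH:5]`

The two reactions shown share their class: either one, taken from left to right as drawn, is a transfer of two hydrogens from an amine borane to a carbonyl group.

Same in the 2-methoxyphenyl member and the 4-methoxyphenyl member: formaldehyde, with C8 double-bonded to O5, stands on the left beside the amine borane, and methanol stands on the right. Left-hand amine borane, note for later: N6 has a formal plus charge and bears H6, a methyl group, the aryl ring and B4; B4 has a formal minus charge and bears H4 and two further hydrogens. Right-hand partner of methanol: a neutral molecule with N6 bonded to B4, the methyl group and the ring, and with two hydrogens on B4. New on the right are two bonds, H6-O5 and H4-C8. Gone are H6-N6 and B4-H4. C8-O5 drops to a single bond. The one group that changes from member to member is the methoxy group, by its ring position. It sits on none of the atoms whose bonds change. In the 2-methoxyphenyl member it stands on the ring carbon next to the one bonded to N6, with its oxygen three bonds from N6. In the 4-methoxyphenyl member it stands on the ring carbon opposite the one bonded to N6, with its oxygen five bonds from N6, on both sides of the reaction, as in the other member.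

Reactants and products keep the structures optimised at B3LYP-D3(BJ)/def2-SVP, at whichever level their energy is computed; right-hand side less left-hand side, taken between the separate, relaxed molecules of the two sides: that is either member's reaction energy; neither the kind of energy nor the medium changes: each number is an electronic reaction energy in the gas phase; lower means more negative or less positive, and a lower member is named only where the two differ by more than 1.0 kcal/mol.

The reaction energies at B3LYP-D3(BJ)/def2-SVP are -24.0 kcal/mol (the 2-methoxyphenyl member) and -26.6 kcal/mol (the 4-methoxyphenyl member); the difference comes to 2.6 kcal/mol, and the lower value belongs to the 4-methoxyphenyl member.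

The 2-methoxyphenyl member's reaction energy at B3LYP-D3(BJ)/def2-TZVP amounts to -25.1 kcal/mol, the 4-methoxyphenyl member's to -27.1 kcal/mol, so that the 4-methoxyphenyl member lies 2.0 kcal/mol lower.

Run the 4-methoxyphenyl member's reaction forwards and the 2-methoxyphenyl member's backwards, on paper: the energy of that exchange is the 4-methoxyphenyl member's reaction energy less the 2-methoxyphenyl member's.

The shifts from B3LYP-D3(BJ)/def2-SVP to B3LYP-D3(BJ)/def2-TZVP are -1.1 kcal/mol (the 2-methoxyphenyl member) and -0.5 kcal/mol (the 4-methoxyphenyl member): the difference goes from -2.6 kcal/mol to -2.0 kcal/mol, a change of 0.6 kcal/mol.

From 255 reactions of this class 275 pairs were formed and counted: the median shift of a reaction energy is 0.5 kcal/mol in size, the median change of a difference 0.4 kcal/mol; eight in ten differences change by 0.9 kcal/mol or less; a lower member can be named at B3LYP-D3(BJ)/def2-SVP in 200 pairs: at B3LYP-D3(BJ)/def2-TZVP the same member is lower in 189, the other in none, and the call is too close in 11; the pairs counted for the class include this pair.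

For a pair of the class that was not counted, the difference at B3LYP-D3(BJ)/def2-SVP serves as the estimate at B3LYP-D3(BJ)/def2-TZVP, to within 0.9 kcal/mol eight times out of ten; the ranking is kept in 189 of 200 ranked pairs; for a single reaction energy the median shift is 0.5 kcal/mol: above a difference's 0.4 kcal/mol, yet under twice that; the 0.9 kcal/mol reflects how the differences scatter, not how accurate either level is.

Carried over unchanged, this pair's difference would be off by 0.6 kcal/mol, within the 0.9 kcal/mol allowed; the 4-methoxyphenyl member stays the lower member, at B3LYP-D3(BJ)/def2-SVP and at B3LYP-D3(BJ)/def2-TZVP.

How often such an estimate holds was counted on some computed cases of the class; for further cases it may hold less often.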